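In `COC(=O)[C:5]#[N+:3][N-:9]C.CO[C:7]#[C:1]C>>COC(=O)[c:5]1[n:3][n:9](C)[c:7](OC)[c:1]1C` the bonds to be made are C5-C1 and N9-C7, and as drawn none is broken.

As drawn, from left to right, this step is a 1,3-dipolar cycloaddition of a nitrile imine to an alkyne.

What stands on the left? Two molecules. One is `C[N-:9][N+:3]#[C:5]C(=O)OC`, the nitrile imine, whose chain has C5 and N9 as its ends and N3 in the middle. C5-N3 is drawn as a triple bond, N3 bears a formal plus charge and N9 a formal minus charge. The other is `C[C:1]#[C:7]OC`, the alkyne, with C7 and C1 joined by its triple bond.

What sits at the four atoms that take up new bonds? C5 carries the methyl ester group and N9 a methyl group on the nitrile imine. C7 carries a methoxy group and C1 a methyl group on the alkyne. As drawn, the pairing joins the methoxy-bearing carbon to the methylated nitrogen, and the ester-bearing carbon to the methyl-bearing carbon.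

What stands on the right? One molecule, `COC(=O)[c:5]1[n:3][n:9](C)[c:7](OC)[c:1]1C`, a pyrazole with formal charges on none of its atoms. Its ring has five atoms, in the order C5, N3, N9, C7, C1.

What has become of the two triple bonds? C5-N3 and C1-C7 are both drawn as ring bonds of the pyrazole.

Everything here is at B3LYP-D3(BJ)/def2-SVP in the gas phase, the geometries and harmonic frequencies too; in this class two molecules become one; the two reaction energies told here are taken between the separate, relaxed molecules of the two sides, as the product side's energy less the reactant side's. This step has an electronic reaction energy of -118.1 kcal/mol; with zero-point energy it stands at -112.8 kcal/mol: a correction of +5.3 kcal/mol. Zero-point energy is what vibrations hold even at absolute zero; one molecule made from two has more vibrations than the two had together. Over 22,029 computed steps of every class in which two molecules become one (up to 28 non-hydrogen atoms), the median of the corrections is +4.5 kcal/mol and four in five fall between +3.4 kcal/mol and +5.6 kcal/mol; for a similar step of a class not counted here: add 4.5 kcal/mol to its electronic reaction energy; margin 1.1 kcal/mol. That count is mostly of cycloadditions, though, and a whole class of any kind can lie outside its margin. Among 384 counted steps of this class the median correction is +5.8 kcal/mol; +5.3 kcal/mol to +7.0 kcal/mol holds four in five; the step told here stands at the lower end of that range. With the class known, add 5.8 kcal/mol to a further step's electronic reaction energy to get the one with zero-point energy, with a margin of 1.2 kcal/mol (how far that range reaches from its median); the margins told here describe the correction's spread, not the reaction energy's accuracy. Worked on this step, the rule by the count of molecules gives -113.6 kcal/mol; computed: -112.8 kcal/mol; 0.8 kcal/mol apart, inside the count's margin of 1.1 kcal/mol. With the class's median instead, -118.1 kcal/mol plus 5.8 kcal/mol makes -112.3 kcal/mol, 0.5 kcal/mol away from the computed -112.8 kcal/mol, inside the class's margin of 1.2 kcal/mol; on this step the class's rule is the closer of the two.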